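What does it cost to make the one new bond in this step? The step: `c1(c2C(c3c(COc2c(Cl)c(C)c1Cl)c(O)[c:3]c(OC[CH:2]=[CH2:1])c3CC=C(C)C)=O)O>>CC(C)=CCc1c2[c:3](c(c3COc4c(Cl)c(C)c(Cl)c(c4C(=O)c13)O)O)[CH2:1][CH:2]CO2`. Read left to right, the step is a six-membered ring closure by an aryl radical on an allyl group.

What do the structures demand? In the reactant C3 is a ring carbon with an open valence and no hydrogen. One of its ring neighbours carries a hydroxyl group, and the other carries the ether oxygen of the allyl group. That oxygen is joined to a methylene, then to C2, then to the terminal methylene C1. C1-C3 forms, and nothing breaks as drawn. C1-C2 becomes a single bond, and in the product the open valence sits on C2. On the next ring carbon beyond the ether oxygen stands a second side chain with its own double bond, which the drawn step leaves untouched.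

What has to be known about the transition state? How close have C1 and C3 come, and how much of the double bond survives in C1-C2? The yardstick in the reactant is a C1-C2 distance of 1.32 Å in the path's first minimum. The transition state has C1-C3 of length 2.32 Å at the saddle and a C1-C2 distance of 1.35 Å at the saddle. For comparison, the product shows C1-C3 measuring 1.51 Å in the path's last minimum and a C1-C2 distance of 1.48 Å in the path's last minimum.

Now the question of cost. For the height of this step, counting starts at the path's first minimum, in gas-phase electronic energy. The origin of the energies and geometries is OrbMol v2 (a neural network potential). How high is the climb to that transition state? The calculation yields a barrier of 7.5 kcal/mol. And where does the step finish? For the whole step the figure is a reaction energy of -38.2 kcal/mol, between the two end minima. A single initial conformer stands behind the barrier. The potential was trained to match ωB97M-V with def2-TZVPD.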